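Let us put the two molecules on the board, `C/[N:1]=[N+:2](\C)[N-:5]C(C)=O` and `[CH2:3]=[CH:6]OC`, and look at what sits on the reacting atoms. The middle nitrogen N2 carries a methyl group and a formal positive charge. Its neighbour N1 carries a methyl group and is double-bonded to N2. On the other side, N5 carries an acetyl group and the formal negative charge. In the partner, C6 carries the methoxy group, and C3 is the bare methylene end of the double bond.

The product, `CO[C@@H:6]1[CH2:3][N:5](C(C)=O)[N:2](C)[N:1]1C`, contains a five-membered ring. Two bonds form, N1-C6 and N5-C3. N1-N2 drops to a single bond, and C6-C3 drops to a single bond as well. The transition state of this step has the exo shape.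

How high is the barrier? And when we say "the barrier" of this one saddle point, which number do we mean? What happens to that number as we go from one kind of energy to the next?

Before any energy goes on the board, we settle how we count: barriers are counted from the separated molecules; unless something else is named they are given in electronic energy, in the gas phase, at ωB97M-V/def2-TZVP//B3LYP-D3(BJ)/def2-SVP. The calculation finds a 15.8 kcal/mol barrier in electronic energy above the separated molecules at ωB97M-V/def2-TZVP//B3LYP-D3(BJ)/def2-SVP in the gas phase.

Now we take the kinds of energy one at a time, beginning with the vibrations. Next on the board comes a 17.3 kcal/mol barrier in electronic energy with zero-point energy above the separated molecules at ωB97M-V/def2-TZVP//B3LYP-D3(BJ)/def2-SVP in the gas phase. For enthalpy we write a 16.5 kcal/mol barrier in enthalpy above the separated molecules at ωB97M-V/def2-TZVP//B3LYP-D3(BJ)/def2-SVP in the gas phase. Free energy comes after that, and here the saddle point has a 31.0 kcal/mol barrier in free energy (harmonic, 1 atm) above the separated molecules at ωB97M-V/def2-TZVP//B3LYP-D3(BJ)/def2-SVP in the gas phase. We can also look at the shift itself: going from electronic energy to free energy (harmonic, 1 atm) at B3LYP-D3(BJ)/def2-SVP in the gas phase raises the barrier, counted from the separated molecules, by 15.2 kcal/mol.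

There is one more choice to make, the treatment of the soft vibrations. The treatment of low modes after Grimme gives each vibration an entropy between that of a harmonic oscillator and that of a free rotor, closer to the rotor the softer the vibration, while zero-point energy and enthalpy stay harmonic. With that treatment, the saddle point has a 31.0 kcal/mol barrier in free energy (low modes after Grimme, 1 atm) above the separated molecules at ωB97M-V/def2-TZVP//B3LYP-D3(BJ)/def2-SVP in the gas phase.

The standard state is the last item on the board. With harmonic vibrations, we write a 29.1 kcal/mol barrier in free energy (harmonic, 1 M) above the separated molecules at ωB97M-V/def2-TZVP//B3LYP-D3(BJ)/def2-SVP in the gas phase. With the low modes treated after Grimme, the entry is a 29.1 kcal/mol barrier in free energy (low modes after Grimme, 1 M) above the separated molecules at ωB97M-V/def2-TZVP//B3LYP-D3(BJ)/def2-SVP in the gas phase.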